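The bonds to be made in `COC(=O)[c:7]1o[cH:1][cH:4][cH:6]1.c1coc(C[CH:5]=[O:2])c1>>COC(=O)[C@@:7]12O[C@@H:1]([CH:4]=[CH:6]1)[O:2][C@@H:5]2Cc1ccco1` are C7-C5 and C1-O2. In `COC(=O)[c:7]1[cH:6][cH:4][cH:1]o1`, C7 is the ring carbon that bears the ester group, and C1 is the other ring carbon bonded to the ring oxygen. C5 and O2 are the two atoms of the aldehyde group in `[O:2]=[CH:5]Cc1ccco1`. In the same step, C5-O2 drops to a single bond, C7-C6 drops to a single bond, C4-C1 drops to a single bond, and C6-C4 rises to a double bond. The step drawn here, read from left to right, is a hetero-Diels-Alder reaction of a diene with a heterodienophile.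

The saddle point and the minima on both sides were optimised at B3LYP-D3(BJ)/def2-SVP; each other level named here is a single point on those geometries. At the saddle point the reacting atoms C7, C5, O2, C1, C4 and C6 form a ring of six atoms, and the shape is exo. What barrier does the level of the optimisation give, and by how much does the number differ at B3LYP/def2-SVP, M06-2X/6-311+G(d,p) and ωB97X-D/def2-TZVP?

Unless the sentence names something else, read every energy as electronic energy at B3LYP-D3(BJ)/def2-SVP in the gas phase and every barrier as measured from the separated molecules. The first single point keeps the basis set of the optimisation. For this one, the calculation finds that in electronic energy in the gas phase, the change from B3LYP-D3(BJ)/def2-SVP to B3LYP/def2-SVP//B3LYP-D3(BJ)/def2-SVP raises the barrier, counted from the separated molecules, by 10.7 kcal/mol. The second single point changes both the functional and the basis set. Here, as computed, in electronic energy in the gas phase, the change from B3LYP-D3(BJ)/def2-SVP to M06-2X/6-311+G(d,p)//B3LYP-D3(BJ)/def2-SVP moves the barrier, counted from the separated molecules, by 0.3 kcal/mol: the two values count as about the same. The third single point also changes both. In the calculation, in electronic energy in the gas phase, the change from B3LYP-D3(BJ)/def2-SVP to ωB97X-D/def2-TZVP//B3LYP-D3(BJ)/def2-SVP raises the barrier, counted from the separated molecules, by 4.3 kcal/mol.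

Now the barriers themselves. The step has a barrier of 22.8 kcal/mol at B3LYP-D3(BJ)/def2-SVP in the gas phase, in electronic energy, above the separated molecules. The first single point yields a barrier of 33.5 kcal/mol at B3LYP/def2-SVP//B3LYP-D3(BJ)/def2-SVP in the gas phase, in electronic energy, above the separated molecules. From the second comes a barrier of 22.5 kcal/mol at M06-2X/6-311+G(d,p)//B3LYP-D3(BJ)/def2-SVP in the gas phase, in electronic energy, above the separated molecules. The third yields a barrier of 27.1 kcal/mol at ωB97X-D/def2-TZVP//B3LYP-D3(BJ)/def2-SVP in the gas phase, in electronic energy, above the separated molecules.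

What separates the two sides of the reaction, the pair of starting molecules and the product `COC(=O)[C@@]12C=C[C@@H](O[C@@H]1Cc1ccco1)O2`? The optimised minima give a 5.9 kcal/mol reaction energy at B3LYP-D3(BJ)/def2-SVP in the gas phase, in electronic energy, between the separate, relaxed molecules of the two sides. The first single point yields a 16.6 kcal/mol reaction energy at B3LYP/def2-SVP//B3LYP-D3(BJ)/def2-SVP in the gas phase, in electronic energy, between the separate, relaxed molecules of the two sides. From the second comes a 0.7 kcal/mol reaction energy at M06-2X/6-311+G(d,p)//B3LYP-D3(BJ)/def2-SVP in the gas phase, in electronic energy, between the separate, relaxed molecules of the two sides. The third yields a 5.2 kcal/mol reaction energy at ωB97X-D/def2-TZVP//B3LYP-D3(BJ)/def2-SVP in the gas phase, in electronic energy, between the separate, relaxed molecules of the two sides.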